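`N#C[C@H:7]1[CH2:4][C:6](C(F)(F)F)=[N:8]1`

Student: What actually happens when this small ring opens?

Tutor: How far does C4-C7 stretch on the way over the saddle point? Read the drawing first: `N#C[C@H:7]1[CH2:4][C:6](C(F)(F)F)=[N:8]1>>N#C/[CH:7]=[N:8]\[C:6](C(F)(F)F)=[CH2:4]`. The ring on the left has four atoms. C4 is a methylene, C6 carries the trifluoromethyl group and a double bond to N8, and C7 carries the cyano group and one hydrogen. The step drawn here, read from left to right, is a four-electron ring opening of a 1-azetine. The one bond that breaks is C4-C7. On the right, C4-C6 rises to a double bond, N8-C7 rises to a double bond, and C6-N8 drops to a single bond. Two questions stay open from the drawing: how much of this has happened at the saddle point, and does either end of the breaking bond take up charge?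

Take the length first. The optimised structures show C4-C7 measuring 1.57 Å at the reactant end of the path and C4-C7 measuring 2.14 Å at the transition state. Bond orders come next. The bond orders are of Wiberg's kind, in the IAO basis and the charges are IAO charges, at B3LYP-D3(BJ)/def2-SVP. The calculation shows C4-C7 with a bond order of 0.55 at the transition state, and C4-C7 has made 46% of its change in bond order. Beside it stand C4-C6 with a bond order of 1.30, N8-C7 with a bond order of 1.29 and C6-N8 with a bond order of 1.59. Where does that put the crossing on the path? The saddle point is central, and along the path the bonds change in one stage.

Now the charges at the two ends of the breaking bond. The cyano end shows -0.02 e on C7 at the reactant end of the path and then 0.01 e on C7 at the transition state. The methylene end shows -0.28 e on C4 at the reactant end of the path and then -0.29 e on C4 at the transition state.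

How high is the crossing? Unless something else is named, an energy here is an electronic energy at ωB97M-V/def2-TZVP on geometries from B3LYP-D3(BJ)/def2-SVP in the gas phase, and a barrier is counted from the minimum at the reactant end of the path. The path passes over a barrier in electronic energy above the minimum at the reactant end of the path at ωB97M-V/def2-TZVP//B3LYP-D3(BJ)/def2-SVP in the gas phase that comes to 40.2 kcal/mol. Does a surrounding continuum alter that height? Going from the gas phase to the SMD (solvation model based on density) continuum model of acetonitrile at B3LYP-D3(BJ)/def2-SVP, in electronic energy, raises the barrier, counted from the reactant at its lowest located minimum, by 1.4 kcal/mol. And where does the step end? The path closes with a -1.9 kcal/mol reaction energy in electronic energy between the minima at the two ends of the path at ωB97M-V/def2-TZVP//B3LYP-D3(BJ)/def2-SVP in the gas phase.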